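Methanol has a hydroxyl group on its one carbon, and the imine has a phenyl ring on its nitrogen and a pyridine ring on its carbon: `[CH3:6][OH:1].c1ccc(/[N:9]=[CH:2]/c2cccnc2)cc1>>[CH2:6]=[O:1].c1ccc([NH:9][CH2:2]c2cccnc2)cc1`. As drawn, from left to right, this step is an uncatalysed transfer of two hydrogens from an alcohol to an imine.

In methanol, C6 bears the hydroxyl group and three hydrogens, one of them named H6; the hydroxyl group consists of O1 and its hydrogen H1. The imine holds a double bond between C2 and N9. N9 bears the phenyl ring and no hydrogen. C2 bears one hydrogen and the pyridine ring, which is attached through a ring carbon separated from the ring nitrogen by one further ring carbon. Neither molecule carries a formal charge, and neither ring bears a further substituent. The reacting atoms of methanol are the adjacent pair C6 and O1, and those of the imine are the adjacent pair C2 and N9.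

Two bonds break and two bonds form. H6-C6 breaks and H6-C2 forms, which moves H6 from carbon to carbon. O1-H1 breaks and H1-N9 forms, which moves H1 from oxygen to nitrogen. C6-O1 rises to a double bond, and C2-N9 drops to a single bond. No bond of either ring stands among the changes. New on the right are formaldehyde and a secondary amine: C2 is now a methylene carbon between the pyridine ring and N9, and N9 bears a hydrogen beside its phenyl ring.

B3LYP-D3(BJ)/def2-SVP, gas phase, for energies, geometries and harmonic frequencies alike; in this class two molecules meet at the saddle point, and both barriers count from the separated molecules. Zero-point energy is what a molecule's vibrations keep at absolute zero; a barrier takes in its change from starting point to saddle point. In electronic energy 20.1 kcal/mol, with zero-point energy 18.6 kcal/mol: this reaction's correction comes to -1.5 kcal/mol. 76 reactions of the class are counted: their median correction is -1.3 kcal/mol, and four of five run from -2.0 kcal/mol to -0.7 kcal/mol. A margin of 0.7 kcal/mol around the electronic barrier less 1.3 kcal/mol took in at least four in five of these reactions: keep it for a further reaction. Here: 18.8 kcal/mol with the median correction, 18.6 kcal/mol by the calculation: 0.2 kcal/mol apart, inside the margin. B3LYP-D3(BJ)/def2-SVP puts this step's electronic barrier too low: on the same geometries ωB97M-V/def2-TZVP gives 30.7 kcal/mol.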